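What does this sulfine do to this unsaturated aldehyde, and how high is the barrier of that step?

Begin with the groups at the reacting atoms, all of them readable from the drawing: `CC(C)/[CH:7]=[S+:6]/[O-:2].C/[CH:9]=[CH:1]\C=O>>CC(C)[C@H:7]1[S:6][O:2][C@H:9](C)[C@@H:1]1C=O`. The step drawn here, read from left to right, is a 1,3-dipolar cycloaddition of a sulfine (a thiocarbonyl oxide) to an alkene.

In `CC(C)/[CH:7]=[S+:6]/[O-:2]`, C7 carries an isopropyl group and one hydrogen, and a double bond joins it to S6. That sulfur carries the positive formal charge and is bonded to O2, which carries the negative one. The three atoms C7, S6 and O2 make up the dipole, with the isopropyl group at its carbon end and the charged oxygen at its other end.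

In `C/[CH:9]=[CH:1]\C=O`, the double bond joins C9 and C1. C9 carries a methyl group and one hydrogen. C1 carries one hydrogen and the aldehyde group, and the methyl and aldehyde groups are drawn cis across C1-C9.

Now the changes between the two molecules. Each end of the dipole meets one alkene carbon: C7-C1 forms, and O2-C9 forms. C7-S6 drops to a single bond, and C1-C9 drops to a single bond. The aldehyde group stands outside these changes, with its carbon-oxygen double bond drawn on both sides.

What is new in `CC(C)[C@H:7]1[S:6][O:2][C@H:9](C)[C@@H:1]1C=O` is a neutral five-membered ring running C7, S6, O2, C9, C1, with the formal charges on S6 and O2 gone. C7 now bears the isopropyl group, C9 the methyl group and C1 the aldehyde group, each beside one hydrogen, and all three carbons are drawn with a defined configuration.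

Counted from the separated molecules: electronic energies, gas phase, geometries from B3LYP-D3(BJ)/def2-SVP throughout.

At B3LYP-D3(BJ)/def2-SVP this step's barrier is 3.7 kcal/mol, at B3LYP-D3(BJ)/def2-TZVP 12.3 kcal/mol: a move by +8.6 kcal/mol.

Of its class 423 steps are computed alike: for them that move has a median of +9.3 kcal/mol, and eight of ten lie between +7.8 kcal/mol and +11.0 kcal/mol: this step lies inside that span.

Add the class's median to a barrier at B3LYP-D3(BJ)/def2-SVP: in eight of ten or more of these steps the sum lay within 1.7 kcal/mol of the barrier at B3LYP-D3(BJ)/def2-TZVP; on a next step of the class allow for as much.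

Tried on this step: 13.0 kcal/mol expected, 12.3 kcal/mol found at B3LYP-D3(BJ)/def2-TZVP: off by 0.7 kcal/mol, inside the allowance.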